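Notes to self, reading the drawing of `C1CC([C@@H:9]2[CH:5]=[N:8][CH2:1]2)C1`. The molecule has one substituent, a cyclobutyl group, and it sits on C9, a ring carbon that also carries one hydrogen and is the only stereocentre. On one side of C9 stands C5, which holds one hydrogen and no group. On the other side stands C1, a methylene carbon with two hydrogens. N8 carries no group at all; its two neighbours are C5 and C1, with the double bond drawn to C5.

The molecule has two rings of four atoms each, one all carbon, the other made of three carbons and a nitrogen. They share no atom, and one single bond links them.

What happens: the ring with the nitrogen opens. C9-C1 breaks, C9-C5 rises to a double bond, N8-C1 rises to a double bond, and C5-N8 drops to a single bond. Nothing enters or leaves, and no hydrogen moves, so the product is an isomer of the starting material.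

The product is `C1CC(/[CH:9]=[CH:5]/[N:8]=[CH2:1])C1`, an open chain that runs from the cyclobutyl group through C9, C5 and N8 to C1. The cyclobutyl group stays on C9, its own ring untouched. C9 is now a double-bond carbon with one hydrogen and no longer a stereocentre. Across the new carbon-carbon double bond the chain is drawn trans, with the cyclobutyl group and N8 on opposite sides. N8, still bare, now stands inside the chain, between C5 and C1. C1 has become the methylene end of the chain, with nitrogen as its one heavy neighbour.

As drawn, this reaction is a four-electron ring opening of a 1-azetine; a card of that class is counted over 34 such reactions that we have computed ourselves, each with a path that joins its two ends; all of them are computed here along the path that forms the new stereogenic double bond in the (E) form, and start from a 2-phenyl-1-azetine with a group at position 4 or a 1-azetine with a group at position 3. At ωB97M-V/def2-TZVP//B3LYP-D3(BJ)/def2-SVP in the gas phase, all energies are electronic; a barrier counts from the minimum at the reactant end of the path. On the card the middle eight tenths of the barriers run from 27.8 kcal/mol to 36.4 kcal/mol, around a median of 33.6 kcal/mol. As an estimate for a member left out, the median of the others has a mean absolute error of 2.9 kcal/mol; for 41% of the members it lies within two kcal/mol. For this reaction the estimate, the median of the other members, is 33.4 kcal/mol. Computed for this reaction itself, the barrier is 35.2 kcal/mol. Among the card's barriers this one lies inside the span that holds eight of ten. The estimate is 1.8 kcal/mol too low; this miss is smaller than the card's mean error, 2.9 kcal/mol. At the saddle point, for C9-C1 eight of ten of the card's reactions have 2.08 Å to 2.12 Å, the card estimates 2.10 Å, and the calculation gives 2.11 Å. By how far its bonds have changed, this is a central transition state.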